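Which bonds change in `COC(=O)[C@@H]1[C@@H](OC)[C@@H:7]2[C:9](=O)[O:1][C@H:3]1[CH:2]=[CH:4]2>>O=[C:9]=[O:1].COC(=O)[C@@H]1[C@@H](OC)[CH:7]=[CH:4][CH:2]=[CH:3]1`, and what is the barrier of this step?

The step drawn here, read from left to right, is a retro-Diels-Alder loss of carbon dioxide from the bicyclic adduct of a 2-pyrone and an alkene.

The bonds to be broken are C7-C9 and C3-O1, and no new pair of atoms becomes bonded. The reactant `COC(=O)[C@@H]1[C@@H](OC)[C@H:7]2[CH:4]=[CH:2][C@@H:3]1[O:1][C:9]2=O` is a bicycle with C7 and C3 as its bridgeheads, each bearing one hydrogen, and three two-atom bridges join them. One bridge is the lactone: C9, which carries a carbonyl oxygen, is bound to C7, and the ring oxygen O1 is bound to C3. Another bridge is an alkene, with C4 on C7, C2 on C3, and a double bond between C2 and C4. The remaining bridge consists of two saturated ring carbons, each with one hydrogen: the one on C7 bears a methoxy group, and the one on C3 bears a methyl ester group.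

The lactone bridge leaves as `O=[C:9]=[O:1]`: O1-C9 rises to a double bond, and C9 now bears two doubly bound oxygens. The other fragment, `COC(=O)[C@H]1[CH:3]=[CH:2][CH:4]=[CH:7][C@@H]1OC`, is a six-membered ring with a new diene. In it, C7-C4 rises to a double bond, C2-C3 rises to a double bond, and C4-C2 drops to a single bond.

Counted from the reactant at its lowest located minimum: electronic energies, gas phase, geometries from B3LYP-D3(BJ)/def2-SVP throughout.

At B3LYP/def2-SVP this step's barrier is 31.2 kcal/mol, at B3LYP-D3(BJ)/def2-SVP 30.5 kcal/mol: a move by -0.7 kcal/mol.

Eight of ten of the 244 steps of its class computed alike show a move between -0.7 kcal/mol and +0.2 kcal/mol, with a median of -0.3 kcal/mol: this step lies at the lower edge of that span.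

A small median move, -0.3 kcal/mol: the allowance is what to mind; what carries over to a next step computed alike is the barrier at B3LYP/def2-SVP plus the class's median, with an allowance of 0.5 kcal/mol, as an estimate of the barrier at B3LYP-D3(BJ)/def2-SVP: in the class itself that held for eight of ten or more of the steps.

For this step the sum of 31.2 kcal/mol and the median is 30.9 kcal/mol; the barrier at B3LYP-D3(BJ)/def2-SVP is 30.5 kcal/mol, 0.4 kcal/mol away, within the allowance; without the median the distance is 0.7 kcal/mol.

The 244 steps counted include this step. B3LYP-D3(BJ)/def2-SVP puts this step's barrier too low: on the same geometries ωB97M-V/def2-TZVP gives 37.7 kcal/mol.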